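Take `Br[c:6]1[cH:2][cH:1]o[cH:7]1.FC[CH:5]=[O:4]>>FC[C@H:5]1[C@@H:7]2O[C@@H:1]([CH:2]=[C:6]2Br)[O:4]1`: two bonds have to be made, C7-C5 and C1-O4. No bond has to be broken outright. Instead, C7-C6, C2-C1 and C5-O4 each drop to a single bond, and C6-C2 rises to a double bond.

As drawn, from left to right, this step is a hetero-Diels-Alder reaction of a diene with a heterodienophile.

Reading the drawing as someone planning a route, I start with the atoms. C6 carries the bromine and ends up as one carbon of the new double bond. C7 picks up the aldehyde carbon C5, and C1 picks up the aldehyde oxygen O4. The carbon next to C5 carries the fluorine. C1 and C7 stay joined through the ring oxygen, so the product is a bridged bicycle.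

At the saddle point the reacting atoms form a ring of six atoms, and the shape is endo. That saddle point and the minima on both sides were optimised at B3LYP-D3(BJ)/def2-SVP, and every other level here is a single point on those geometries.

When I read a barrier in a paper, it is a barrier at some named level. So what does each change of level do to this one? How high is the barrier at each level? And where does the product side stand against the starting molecules? The level is B3LYP-D3(BJ)/def2-SVP in the gas phase, the energies are given in electronic energy and a barrier is counted from the separated molecules, unless something else is named.

First come the two levels whose names start like that of the geometry's own level. From B3LYP-D3(BJ)/def2-SVP to B3LYP/6-31G(d)//B3LYP-D3(BJ)/def2-SVP the barrier, counted from the separated molecules, rises by 5.9 kcal/mol; both barriers are in electronic energy in the gas phase. With only the basis set changed, from B3LYP-D3(BJ)/def2-SVP to B3LYP-D3(BJ)/def2-TZVP//B3LYP-D3(BJ)/def2-SVP the barrier, counted from the separated molecules, rises by 4.1 kcal/mol; both barriers are in electronic energy in the gas phase.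

The remaining three levels carry other functionals and share one basis set. For the first of these, from B3LYP-D3(BJ)/def2-SVP to M06-2X/def2-TZVP//B3LYP-D3(BJ)/def2-SVP the barrier, counted from the separated molecules, rises by 3.3 kcal/mol; both barriers are in electronic energy in the gas phase. For the second, from B3LYP-D3(BJ)/def2-SVP to PBE0-D3(BJ)/def2-TZVP//B3LYP-D3(BJ)/def2-SVP the barrier, counted from the separated molecules, moves by 0.5 kcal/mol: the two values count as about the same; both barriers are in electronic energy in the gas phase. For the third, from B3LYP-D3(BJ)/def2-SVP to ωB97M-V/def2-TZVP//B3LYP-D3(BJ)/def2-SVP the barrier, counted from the separated molecules, rises by 2.7 kcal/mol; both barriers are in electronic energy in the gas phase.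

Now the barriers themselves, with the geometry's own level at the head of the list. In the same order of levels, the barrier in electronic energy above the separated molecules in the gas phase, always with the saddle point and the minima on both sides as optimised at B3LYP-D3(BJ)/def2-SVP, comes to 17.6 kcal/mol at B3LYP-D3(BJ)/def2-SVP, 23.5 kcal/mol at B3LYP/6-31G(d), 21.7 kcal/mol at B3LYP-D3(BJ)/def2-TZVP, 20.9 kcal/mol at M06-2X/def2-TZVP, 17.1 kcal/mol at PBE0-D3(BJ)/def2-TZVP and 20.3 kcal/mol at ωB97M-V/def2-TZVP.

Then the other end of the path, the product side against the two starting molecules. The calculation starts from a reaction energy that comes to 0.4 kcal/mol between the separate, relaxed molecules of the two sides, in electronic energy at B3LYP-D3(BJ)/def2-SVP in the gas phase. The next entry is a reaction energy that comes to 5.2 kcal/mol between the separate, relaxed molecules of the two sides, in electronic energy at B3LYP/6-31G(d)//B3LYP-D3(BJ)/def2-SVP in the gas phase. Beside it stands a reaction energy that comes to 5.2 kcal/mol between the separate, relaxed molecules of the two sides, in electronic energy at B3LYP-D3(BJ)/def2-TZVP//B3LYP-D3(BJ)/def2-SVP in the gas phase. The first of the other three functionals has a reaction energy that comes to -1.8 kcal/mol between the separate, relaxed molecules of the two sides, in electronic energy at M06-2X/def2-TZVP//B3LYP-D3(BJ)/def2-SVP in the gas phase. The second has a reaction energy that comes to -4.0 kcal/mol between the separate, relaxed molecules of the two sides, in electronic energy at PBE0-D3(BJ)/def2-TZVP//B3LYP-D3(BJ)/def2-SVP in the gas phase. The third has a reaction energy that comes to -2.7 kcal/mol between the separate, relaxed molecules of the two sides, in electronic energy at ωB97M-V/def2-TZVP//B3LYP-D3(BJ)/def2-SVP in the gas phase.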